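Which bonds change in `CC(=O)c1ccc([C@H:5]2[CH2:7][C:4](=O)[N:8]2C)cc1>>CC(=O)c1ccc([CH:5]=[CH2:7])cc1.C[N:8]=[C:4]=O`, and what barrier does the calculation give for that step?

Two bonds have to break, C7-C4 and C5-N8, and both belong to the same ring. As drawn, from left to right, this step is a [2+2] cycloreversion of a beta-lactam to an alkene and an isocyanate. Start with the reactant, `CC(=O)c1ccc([C@H:5]2[CH2:7][C:4](=O)[N:8]2C)cc1`. Its four-membered ring runs through C5, C7, C4 and N8, and closes from N8 back to C5. C4 is the carbonyl carbon of the lactam, with its oxygen outside the ring, and it is bonded to C7 and N8. N8 carries a methyl group and no hydrogen. C7 is a methylene group with two hydrogens. C5 is a stereocentre: it carries one hydrogen and a benzene ring, and that benzene ring has an acetyl group para to C5.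

Breaking C7-C4 and C5-N8 opens the ring into two molecules, one built on C5 and C7, the other on C4 and N8. In the alkene `CC(=O)c1ccc([CH:5]=[CH2:7])cc1`, C7-C5 rises to a double bond. C5 now bears the benzene ring and one hydrogen, C7 is a terminal methylene end, and the stereocentre at C5 is gone. In the isocyanate `C[N:8]=[C:4]=O`, N8-C4 rises to a double bond. C4 now has two double bonds, one to N8 and one to its oxygen, and N8 bears the methyl group.

Gas phase, electronic energies, barriers from the reactant at its lowest located minimum; the geometries come from B3LYP-D3(BJ)/def2-SVP. Between B3LYP/def2-SVP and B3LYP-D3(BJ)/def2-SVP this step's barrier moves by +0.1 kcal/mol: from 49.0 kcal/mol to 49.1 kcal/mol. Among the 43 steps of its class computed alike the median move is 0.0 kcal/mol; between -0.4 kcal/mol and +0.3 kcal/mol lie eight of ten: this step lies inside that span. In the median the class hardly moves, by 0.0 kcal/mol: what matters is the allowance; for a next step computed alike expect the barrier at B3LYP-D3(BJ)/def2-SVP within 0.4 kcal/mol of its barrier at B3LYP/def2-SVP plus the class's median: it held in eight of ten or more of these steps. If nothing is added, this step's barrier at B3LYP/def2-SVP is 0.1 kcal/mol off the one at B3LYP-D3(BJ)/def2-SVP; the sum with the median, 49.0 kcal/mol, is 0.1 kcal/mol off, within the allowance. This step is one of the 43 steps counted.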